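`[BH3-:9][NH3+:6].C[C@H](c1cc(F)cc(F)c1)[CH:5]=[O:4]`

On this board H6-O4 and H9-C5 have to form, and H6-N6 and B9-H9 have to break, in the reaction `[BH3-:9][NH3+:6].C[C@H](c1cc(F)cc(F)c1)[CH:5]=[O:4]>>[BH2:9][NH2:6].C[C@H](c1cc(F)cc(F)c1)[CH2:5][OH:4]`. The step drawn here, read from left to right, is a transfer of two hydrogens from an amine borane to a carbonyl group. Let us read the left side slowly. In the amine borane `[BH3-:9][NH3+:6]`, boron B9 is joined to nitrogen N6, with a formal minus charge on B9 and a formal plus charge on N6. N6 carries H6, and B9 carries H9. In the carbonyl partner `C[C@@H]([CH:5]=[O:4])c1cc(F)cc(F)c1`, C5 is the carbonyl carbon and O4 its oxygen, and C5 is joined to a carbon that bears a methyl group and a difluorophenyl ring. On the right side we find `[BH2:9][NH2:6]` and the alcohol `C[C@@H]([CH2:5][OH:4])c1cc(F)cc(F)c1`, where O4 carries the former H6 and C5 carries the former H9. C5-O4 drops to a single bond. So H6 has to move from N6 to O4, and H9 has to move from B9 to C5: the amine borane gives up two hydrogens and the carbonyl partner takes up two.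

For the numbers to come, energies are given in electronic energy at B3LYP-D3(BJ)/def2-SVP in the gas phase, unless something else is named, and a barrier is counted from the complex of the two partners. Also, by bond order is meant the Wiberg bond order in the IAO basis.

Now we look at H6 and H9, each with the atom it leaves and the atom it goes to: at 1% of the stretch of the path in which the bonds change the electronic energy at B3LYP-D3(BJ)/def2-SVP in the gas phase is 3.0 kcal/mol above the complex of the two partners, with H6-O4 at 1.78 Å (bond order 0.07), H9-C5 at 2.02 Å (0.07), H6-N6 at 1.03 Å (0.82), B9-H9 at 1.23 Å (0.89).

Where does the transition state lie? The transition state comes at 44% of the stretch of the path in which the bonds change. How high does it stand? The calculation gives a barrier in electronic energy above the complex of the two partners at B3LYP-D3(BJ)/def2-SVP in the gas phase that comes to 8.1 kcal/mol. Beside it we write a barrier in electronic energy above the complex of the two partners at ωB97M-V/def2-TZVP//B3LYP-D3(BJ)/def2-SVP in the gas phase that comes to 12.2 kcal/mol. How far have the bonds at H6 and H9 come there? The four forming and breaking bonds have made 37% of their change in bond order at the transition state, on average: by that measure (under 40% early, over 60% late) it is early; where it lies on the way, in per cent of the stretch, is another measure.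

Do H6-O4 and H6-N6 change together or one after the other? Along the path H6-O4 and H6-N6 change together. Now take the two bonds at H9, B9-H9 and H9-C5: how do they stand against each other at the transition state? B9-H9 and H9-C5 are about equally far along at the transition state. And how do they stand against the bonds at H6? At the transition state, H9-C5 is further along than H6-O4, and B9-H9 is further along than H6-N6 at the transition state. The path has a single stage.

On the other side of the saddle point we look at O4 and C5, the two atoms that take up H6 and H9: at 74% of the stretch of the path in which the bonds change the electronic energy at B3LYP-D3(BJ)/def2-SVP in the gas phase is 8.0 kcal/mol below the complex of the two partners, with H6-O4 at 0.99 Å (bond order 0.73), H9-C5 at 1.12 Å (0.82), H6-N6 at 1.66 Å (0.14), B9-H9 at 1.71 Å (0.12). At 74% of that stretch the path is not yet at its end: the energy there lies 11.3 kcal/mol above the minimum at the product end of the path. We write down a reaction energy of -19.3 kcal/mol in electronic energy between the minima at the two ends of the path at B3LYP-D3(BJ)/def2-SVP in the gas phase.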